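`[CH:1]#[CH:9].c1coc(O[BH:2]Oc2ccco2)c1`

What does this boron compound do to acetylene, and how high is the barrier of that step?

Start at the boron atom, B2, in `c1coc(O[BH:2]Oc2ccco2)c1`: it bears H2 and two oxygen atoms. Each of those oxygens carries a furan ring, a five-membered ring of four carbons and one oxygen, joined through a carbon next to the ring oxygen. The partner, `[CH:1]#[CH:9]`, is acetylene: C1 and C9 share a triple bond, and each bears one hydrogen and no other group. The two carbons are alike as drawn, and only the labels tell them apart. The whole step, as drawn, is `[CH:1]#[CH:9].c1coc(O[BH:2]Oc2ccco2)c1>>c1coc(O[B:2](Oc2ccco2)[CH:1]=[CH2:9])c1`. The step drawn here, read from left to right, is a hydroboration of an alkyne by a free monomeric borane, boron and hydrogen adding to one side over four centres.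

Now take the bonds one at a time. The C1-B2 bond forms, and it joins boron to one carbon of acetylene. The C9-H2 bond forms at the other carbon. The B2-H2 bond breaks. C1-C9, a triple bond in acetylene, drops to a double bond. In the product, `c1coc(O[B:2](Oc2ccco2)[CH:1]=[CH2:9])c1`, B2 bears C1 where it bore H2, C1 bears boron and one hydrogen, and C9 bears two hydrogens, the former H2 among them.

One level throughout, B3LYP-D3(BJ)/def2-SVP, gas phase, geometries and harmonic frequencies included; in this class two molecules meet at the saddle point; each barrier is taken from the separated molecules. To the electronic barrier is added the change in zero-point energy, the energy that a molecule's vibrations keep even at absolute zero. This step's barrier is 21.9 kcal/mol in electronic energy and 22.3 kcal/mol with zero-point energy: a correction of +0.4 kcal/mol. In the 76 steps counted for this class the median correction is +1.8 kcal/mol, four in five from +0.1 kcal/mol to +2.2 kcal/mol; this step's correction lies inside that range. The rule to carry over: electronic barrier plus 1.8 kcal/mol gives the barrier with zero-point energy, within 1.7 kcal/mol for at least four in five counted steps. Here: 21.9 kcal/mol plus 1.8 kcal/mol makes 23.7 kcal/mol, against 22.3 kcal/mol computed: 1.4 kcal/mol apart, inside the margin.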